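In `C/[N:6]=[C:5](\c1cccnc1)[O:3][c:8]1ccccc1>>C[N:6]([C:5](c1cccnc1)=[O:3])[c:8]1ccccc1`, C8-N6 has to be made and C8-O3 has to be broken: a phenyl ring, held by its carbon C8, moves from oxygen O3 over to nitrogen N6. The starting material is an open-chain molecule built around carbon C5. C5 has three neighbours: O3 through a single bond, N6 through a double bond, and a pyridine ring, attached by a ring carbon that has one carbon between it and the ring nitrogen. O3 carries the phenyl ring, and N6 carries a methyl group. The phenyl ring has no substituents, and the two ring carbons beside C8 bear hydrogen. In the drawing of the reactant, C8, O3, C5 and N6 make a chain of four atoms, with the ring carbon C8 at one end and the methyl-bearing nitrogen at the other. The shift takes place inside one molecule, with no partner and no charged atom in the drawing, and the atoms going in are the atoms coming out. At the centre of the chain, O3-C5 rises to a double bond and C5-N6 drops to a single bond. The product is an amide: O3 is now a carbonyl oxygen on C5, and N6 bears three carbon groups, with the phenyl ring newly among them. 36 reactions that we have computed ourselves make up a card (a summary in numbers, counted over reactions of one class) of this reaction's class: each is, as drawn, a Chapman rearrangement; all of them start from an aryl or pyridin-2-yl N-methylimidate, a phenyl acetimidate with an aryl or furyl group on nitrogen, or phenyl N-(3-methoxyphenyl)formimidate, with a second aromatic ring on the imidoyl carbon, on the ring that shifts or on nitrogen. All energies here are electronic, at ωB97M-V/def2-TZVP//B3LYP-D3(BJ)/def2-SVP in the gas phase, and a barrier is measured from the minimum at the reactant end of the path. The barriers on the card centre on a median of 41.0 kcal/mol and, for eight of ten, stay between 39.4 kcal/mol and 44.5 kcal/mol. With each member left out in turn, the median of the others misses its barrier by 1.8 kcal/mol on the mean and comes within two kcal/mol for 53% of them. For this reaction the estimate, the median of the other members, is 41.2 kcal/mol. This reaction's barrier from the calculation itself is 40.8 kcal/mol. The range of eight in ten of the card's barriers has this one inside it. At 0.4 kcal/mol too high, the estimate's miss is smaller than the card's mean error of 1.8 kcal/mol. At the saddle point, for C8-N6 the card's middle eight tenths run from 1.81 Å to 1.89 Å, the card's estimate is 1.84 Å, the calculated length 1.83 Å; for C8-O3 the card's middle eight tenths run from 1.69 Å to 1.79 Å, the card's estimate is 1.71 Å, the calculated length 1.70 Å.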